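Study notes on one step, as drawn: `Clc1sc(-c2c([CH:5]=[O:7])cccc2)cc1.[N:4]1(CCC[C@H]1[C:3]([OH:6])=O)[C:8]1CCCC[CH:1]=1>>c1(Cl)sc(cc1)-c1ccccc1[C@H:5]([C@@H:1]1/[C:8](CCCC1)=[N+:4]1/CCC[C@H]1[C:3](=O)[O-:6])[OH:7]`.

On seeing these structures the forecaster pictured a cyclic transition state, with C1 attacking C5 and the acid of the proline unit handing H6 to O7.

The change drawn is an addition of a proline enamine to an aldehyde.

My own reading of the drawing, for later. In the substrate C5 is the aldehyde carbon, double-bonded to O7. In the cyclohexanone proline enamine N4 carries C8, C8 is double-bonded to C1, and H6 sits on O6 of the carboxylic acid. In the product C5-C1 is a new bond, O7-H6 is a new bond and H6-O6 is lost. C8-C1 and O7-C5 become single bonds and N4-C8 turns into a double bond. N4 bears a positive charge and O6 a negative one.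

Now the forecaster's thinking on the barrier. The forecaster judged charge separation to be costly. It reasoned that the proton transfer would head off a free alkoxide. It also expected the iminium and the carboxylate to remain close, which should limit the penalty. The forecaster thought the aldehyde somewhat stabilised by conjugation with its ring. It expected the ortho thienyl group and the substituents at C1 to count against the attack as well. These features should push the barrier over that of a simple aliphatic aldehyde, and the strong enamine donor and the acid activation should keep it in check.

Then the proton. The forecaster reasoned that O7 should grow much more basic as C5-C1 develops. It expected the proton to be shared in a short, strong contact between O6 and O7. Since O7 should become alkoxide-like and the acid should turn into a carboxylate, the forecaster expected the proton near the centre, on the O7 side. That would make H6-O6 slightly the longer of the two.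

Over to the calculation.

The origin of geometries and energies is OrbMol v2 (a neural network potential).

Barriers start from the complex of the two partners, as gas-phase electronic energy, if nothing else is said.

The step comes out with a barrier of 14.8 kcal/mol. The blind forecast of 14.0 kcal/mol for the barrier was 0.8 kcal/mol too low. The energy balance of the step is a -5.3 kcal/mol reaction energy between the path's two minima. One initial conformer lies behind the barrier.

Next, the bonds. Wiberg bond orders come from GFN2-xTB. The new carbon-carbon bond has a C5-C1 bond order of 0.40 in the transition state. Within the enamine unit the structure shows a C8-C1 bond order of 1.36 and an N4-C8 bond order of 1.34. Around the aldehyde oxygen and the acid carbon the values are an O7-C5 bond order of 1.47 and an O6-C3 bond order of 1.23. The two bonds to H6 have an O7-H6 bond order of 0.11 and an H6-O6 bond order of 0.72.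

Lengths now. The carbon-carbon bond shows C5-C1 at 2.00 Å in the transition state, next to C5-C1 measuring 1.55 Å at the product end. On the aldehyde oxygen's side the computed structure has O7-H6 at 1.52 Å in the transition state. The forecast of 1.17 Å for O7-H6 came out 0.35 Å too short. For comparison, the product has O7-H6 measuring 0.99 Å at the path's product end. The acid's own bond shows H6-O6 at 0.98 Å in the path's first minimum, beside H6-O6 measuring 1.01 Å in the transition state. The forecast of 1.25 Å for H6-O6 was 0.24 Å too long. The potential stands in for ωB97M-V/def2-TZVPD. The energy of the saddle point was lowered by three tenths of a kcal/mol, a shift fitted to DFT on steps of this kind.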